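Notes to self on this step. The forecaster could see the structures, the bonds that change, the level, the medium and what was being asked; it could see no number of the calculation, so everything in the first part here comes from the drawing alone.

The step as drawn: `c1coc([C:6](CCC/[CH:8]=[CH:1]/[CH:4]=[CH2:9])=[CH2:3])n1>>c1coc([C@@:6]23CCC[C@@H:8]2[CH:1]=[CH:4][CH2:9][CH2:3]3)n1`

As drawn, from left to right, this step is an intramolecular Diels-Alder reaction.

Reading the left side: C8, C1, C4 and C9 make up the conjugated pair of double bonds at the end of the chain, and C9 is a methylene end. The other double bond is C3-C6, with C3 a second methylene end. C6 carries the oxazole ring and also the three-carbon chain that runs back to C8. Reading the right side: C9-C3 and C8-C6 form, C4-C1 rises to a double bond, and C9-C4, C1-C8 and C3-C6 each drop to a single bond. The product as drawn holds a six-membered ring with one alkene, fused to a five-membered ring.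

Now the forecast, barrier part. The forecaster reasoned that the oxazole ring would conjugate with the alkene and lower its empty orbital a little. The forecaster judged the alkene weakly activated and the diene a plain terminal one. The forecaster thought the tether would give entropic help and little electronic help. It reasoned that the cis-fused arrangement on a three-carbon tether would keep the barrier from being low. The forecaster expected a barrier of the unactivated kind.

Forecast, geometry part. The forecaster expected two quite unequal forming bonds. The forecaster reasoned that C6 would become a quaternary carbon and that its ring would leave it less bonded at the saddle point. C8-C6 should then be the longer bond. The forecaster expected C9-C3 to be the shorter one, joining two unhindered methylene ends. Overall the forecaster pictured the transition state as central.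

Now the climb. Unless something else is named, an energy here is an electronic energy at ωB97M-V/def2-TZVP on geometries from B3LYP-D3(BJ)/def2-SVP in the gas phase, and a barrier is counted from the minimum at the reactant end of the path. In the calculation, the barrier in electronic energy above the minimum at the reactant end of the path in the gas phase, always with the saddle point and the minima on both sides as optimised at B3LYP-D3(BJ)/def2-SVP, comes to 18.0 kcal/mol at B3LYP-D3(BJ)/def2-SVP, 20.2 kcal/mol at B3LYP-D3(BJ)/def2-TZVP, 21.7 kcal/mol at M06-2X/6-311+G(d,p), 16.9 kcal/mol at PBE0-D3(BJ)/def2-TZVP and 24.0 kcal/mol at ωB97M-V/def2-TZVP. The blind forecast of 27.0 kcal/mol for the barrier in electronic energy above the minimum at the reactant end of the path at ωB97M-V/def2-TZVP//B3LYP-D3(BJ)/def2-SVP in the gas phase lies 3.0 kcal/mol over the calculated value.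

Continuum media next, two of the four runs. Going from the gas phase to the SMD (solvation model based on density) continuum model of toluene at B3LYP-D3(BJ)/def2-SVP, in electronic energy, moves the barrier, counted from the reactant at its lowest located minimum, by 0.4 kcal/mol, which counts as about the same. Going from the gas phase to the SMD (solvation model based on density) continuum model of acetonitrile at B3LYP-D3(BJ)/def2-SVP, in electronic energy, moves the barrier, counted from the reactant at its lowest located minimum, by 0.4 kcal/mol, which counts as about the same.

Over the whole step there is a reaction energy of -37.7 kcal/mol in electronic energy between the minima at the two ends of the path at ωB97M-V/def2-TZVP//B3LYP-D3(BJ)/def2-SVP in the gas phase.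

On to the saddle point itself, which has a single imaginary frequency of 455i cm-1. The optimised structure has C9-C3 measuring 2.07 Å at the transition state. The forecast of 2.12 Å for C9-C3 is 0.05 Å longer than the calculated value and counts as a hit.

The second forming bond comes in with C8-C6 measuring 2.50 Å. The forecast of 2.50 Å for C8-C6 is exactly the calculated value and counts as a hit.

For scale, the closed ring has C9-C3 measuring 1.53 Å at the product end of the path and C8-C6 measuring 1.57 Å.

The motion across the saddle, for the record: of the stretching of the two forming bonds in the imaginary mode, C9-C3 makes up 79%. Along the path, along the path the bonds change in one stage.

Last question: how far along is all this? The bond orders are of Wiberg's kind, in the IAO basis and the charges are IAO charges, at B3LYP-D3(BJ)/def2-SVP. The forming bonds stand at C9-C3 with a bond order of 0.48 at the transition state and C8-C6 with a bond order of 0.23. Around the ring there are C9-C4 with a bond order of 1.43 and C4-C1 with a bond order of 1.37. The remaining two are C1-C8 with a bond order of 1.54 and C3-C6 with a bond order of 1.41. C9-C3 has covered 47% of the way to its product bond order, and C8-C6 has covered 24% of the way to its product bond order. The two forming bonds have made 35% of their change in bond order on average. The blind forecast that the transition state would be central does not hold: the transition state is early.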